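In the nitrile ylide `[CH:4]#[N+:2][CH2-:8]`, C4 carries one hydrogen and is bonded to N2, which bears the formal positive charge; N2 is also bonded to C8, a methylene end with the formal negative charge. In the alkyne `[CH:6]#[C:7]c1ccccn1`, C7 carries the pyridine ring, bonded through the ring carbon next to the ring nitrogen, and the terminal carbon C6 carries one hydrogen. The reaction as drawn is `[CH:4]#[N+:2][CH2-:8].c1ccc([C:7]#[CH:6])nc1>>c1ccc([C:7]2=[CH:6][CH2:8][N:2]=[CH:4]2)nc1`. As drawn, from left to right, this step is a 1,3-dipolar cycloaddition of a nitrile ylide to an alkyne. The bonds C4-C7 and C8-C6 form, and C7-C6 and N2-C4 each drop to a double bond. The product holds a new five-membered ring with the pyridine ring as its substituent.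

The forecaster reasoned that the dipole would be among the most reactive of its kind. It also reasoned that a small gap would separate its frontier orbitals from those of a polarized alkyne. The pyridine ring was thought to polarize the triple bond. The forecaster expected a lead of C8-C6 over C4-C7 to keep the barrier low. The forecaster argued that new carbon-carbon sigma bonds would replace pi bonds of the alkyne and the charge-separated pi system of the ylide. The product should keep an alkene and lose the zwitterionic character of the dipole, and the reaction energy should be strongly negative.

For the energies that come next, the level is ωB97M-V/def2-TZVP//B3LYP-D3(BJ)/def2-SVP in the gas phase, the energies are given in electronic energy and a barrier is counted from the separated molecules, unless something else is named. The calculation gives a 7.5 kcal/mol barrier at ωB97M-V/def2-TZVP//B3LYP-D3(BJ)/def2-SVP in the gas phase, in electronic energy, above the separated molecules. Concerning the height of this barrier, the blind forecast of 6.0 kcal/mol for the barrier in electronic energy above the separated molecules at ωB97M-V/def2-TZVP//B3LYP-D3(BJ)/def2-SVP in the gas phase was 1.5 kcal/mol too low, which counts as a hit.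

The complex of the two partners is a second zero. The same saddle point then carries an 11.9 kcal/mol barrier at ωB97M-V/def2-TZVP//B3LYP-D3(BJ)/def2-SVP in the gas phase, in electronic energy, above the complex of the two partners.

The next thing to vary is the level applied to fixed geometries. One set of structures, the saddle point and the minima on both sides as optimised at B3LYP-D3(BJ)/def2-SVP, gives a barrier in electronic energy above the separated molecules in the gas phase of 5.0 kcal/mol at B3LYP-D3(BJ)/def2-SVP, 9.5 kcal/mol at B3LYP/6-31G(d), 6.5 kcal/mol at M06-2X/6-311+G(d,p) and 7.5 kcal/mol at ωB97M-V/def2-TZVP. With B3LYP-D3(BJ)/def2-SVP as the reference, B3LYP/6-31G(d)//B3LYP-D3(BJ)/def2-SVP gives a barrier, counted from the separated molecules, that is 4.5 kcal/mol higher, in electronic energy in the gas phase. Likewise, with B3LYP-D3(BJ)/def2-SVP as the reference, M06-2X/6-311+G(d,p)//B3LYP-D3(BJ)/def2-SVP gives a barrier, counted from the separated molecules, that is 1.5 kcal/mol higher, in electronic energy in the gas phase.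

The last variable is the surrounding medium. Going from the gas phase to a conductor-like polarizable continuum model of acetonitrile at B3LYP-D3(BJ)/def2-SVP, in electronic energy, raises the barrier, counted from the separated molecules, by 3.1 kcal/mol. Likewise, going from the gas phase to the SMD (solvation model based on density) continuum model of acetonitrile at B3LYP-D3(BJ)/def2-SVP, in electronic energy, raises the barrier, counted from the separated molecules, by 2.3 kcal/mol. Going from the gas phase to a conductor-like polarizable continuum model of toluene at B3LYP-D3(BJ)/def2-SVP, in electronic energy, raises the barrier, counted from the separated molecules, by 1.7 kcal/mol. In the remaining case, going from the gas phase to the SMD (solvation model based on density) continuum model of toluene at B3LYP-D3(BJ)/def2-SVP, in electronic energy, moves the barrier, counted from the separated molecules, by 0.9 kcal/mol: the two values count as about the same.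

There remains the place where the step leads. The step has a -93.7 kcal/mol reaction energy at ωB97M-V/def2-TZVP//B3LYP-D3(BJ)/def2-SVP in the gas phase, in electronic energy, between the minima at the two ends of the path. The calculation also yields a -89.7 kcal/mol reaction energy at B3LYP-D3(BJ)/def2-SVP in the gas phase, in electronic energy, between the minima at the two ends of the path. It further reports a -98.2 kcal/mol reaction energy at ωB97M-V/def2-TZVP//B3LYP-D3(BJ)/def2-SVP in the gas phase, in electronic energy, between the separate, relaxed molecules of the two sides. The blind forecast of -72.0 kcal/mol for the reaction energy in electronic energy between the separate, relaxed molecules of the two sides at ωB97M-V/def2-TZVP//B3LYP-D3(BJ)/def2-SVP in the gas phase was 26.2 kcal/mol too high.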